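Bonds to track in `O=[C:3]1[CH2:2][C@:8](c2ccccc2)(C2CCC2)[O:1]1>>O=[C:3]=[CH2:2].c1ccc([C:8](C2CCC2)=[O:1])cc1`: C2-C8 and O1-C3 are the two that break, and the drawing shows none that forms.

The step drawn here, read from left to right, is a [2+2] cycloreversion of a beta-lactone to a ketene and a carbonyl compound.

The reactant is one molecule built on a four-membered ring of O1, C3, C2 and C8. C3 is the carbonyl carbon of the lactone, with a double bond to its own oxygen outside the ring and a single bond to O1, the ring oxygen. C2 is a methylene carbon with two hydrogens, bonded to C3 and C8. C8 carries a phenyl group and a cyclobutyl group in addition to its ring bonds to C2 and O1, and it is the one stereocentre in the drawing.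

Cutting C2-C8 and O1-C3 splits the ring into two pieces, a C2 and C3 fragment and a C8 and O1 fragment. C2-C3, a single bond in the reactant, rises to a double bond in ketene. In that small molecule C3 is the central carbon, double-bonded to C2 and to the oxygen it already carried, and C2 is the methylene end. C8-O1 rises to a double bond in cyclobutyl phenyl ketone. In the ketone, C8 is a carbonyl carbon bonded to O1, the phenyl group and the cyclobutyl group, and the drawing has no stereocentre there.

Barriers are told in electronic energy, at B3LYP-D3(BJ)/def2-SVP; a barrier is counted from the reactant at its lowest located minimum; the geometries are those optimised in the gas phase, and a solvent model enters by single-point energies on them.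

From a conductor-like polarizable continuum model of acetonitrile to the SMD (solvation model based on density) continuum model of acetonitrile this step's barrier goes from 45.3 kcal/mol to 45.9 kcal/mol: a change of +0.6 kcal/mol.

Among the steps counted for the class, 167 in all, the shifts centre on a median of +0.5 kcal/mol, with eight of ten inside +0.3 kcal/mol to +0.8 kcal/mol; this step, itself counted, lies within that span.

For a further step that belongs to this class, the estimate of the barrier in the SMD model of acetonitrile is the value in the conductor-like model of acetonitrile plus 0.5 kcal/mol; the margin that goes with the estimate is 0.3 kcal/mol (so far does the span reach from its median); no error of a continuum model is in that margin, only the spread of the shift; with 0.3 kcal/mol of margin on 0.5 kcal/mol, eight cases of ten share the sign of the shift, while its size runs from +0.3 kcal/mol to +0.8 kcal/mol.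

With this step's own numbers the rule reads 45.3 kcal/mol plus 0.5 kcal/mol, or 45.8 kcal/mol, beside 45.9 kcal/mol computed in the SMD model of acetonitrile, so that 0.1 kcal/mol lies between the two, inside the margin; had nothing been added, 0.6 kcal/mol would lie between the two. On the same geometries the more reliable ωB97M-V/def2-TZVP puts this step's gas-phase barrier 7.4 kcal/mol higher than B3LYP-D3(BJ)/def2-SVP does.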